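Two bonds form in `C[N-:1][N+:2]#[C:6]c1cccc(C#N)c1.FC(F)(F)[N:8]=[CH2:5]>>C[N:1]1[N:2]=[C:6](c2cccc(C#N)c2)[N:8](C(F)(F)F)[CH2:5]1`: C6-N8 and N1-C5. N8-C5 drops to a single bond, and C6-N2, drawn triple on the left, stands double on the right. N1 carries the formal negative charge and N2 the formal positive charge on the left, whereas the product is drawn free of charges. The ring of the product has five atoms: N1, N2, C6, N8 and C5. The step drawn here, read from left to right, is a 1,3-dipolar cycloaddition of a nitrile imine to an imine. The trifluoromethyl group stays on N8, the methyl group on N1 and the cyanophenyl ring on C6.

The barrier of this step can be quoted as several numbers. How high is it? How far does it move with the kind of energy, with the level of theory and with the medium?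

As a convention, what follows is electronic energy at ωB97M-V/def2-TZVP on geometries from B3LYP-D3(BJ)/def2-SVP in the gas phase, with each barrier counted from the complex of the two partners, wherever nothing else is named. The calculation puts the step at a 3.7 kcal/mol barrier above the complex of the two partners, in electronic energy at ωB97M-V/def2-TZVP//B3LYP-D3(BJ)/def2-SVP in the gas phase. Zero-point energy is the next term, and the step then has a 3.9 kcal/mol barrier above the complex of the two partners, in electronic energy with zero-point energy at ωB97M-V/def2-TZVP//B3LYP-D3(BJ)/def2-SVP in the gas phase. Enthalpy comes next, and the step has a 2.9 kcal/mol barrier above the complex of the two partners, in enthalpy at ωB97M-V/def2-TZVP//B3LYP-D3(BJ)/def2-SVP in the gas phase.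

Free energy comes with two treatments of the vibrations and two standard states. In the harmonic treatment the step has a 6.5 kcal/mol barrier above the complex of the two partners, in free energy (harmonic, 1 atm) at ωB97M-V/def2-TZVP//B3LYP-D3(BJ)/def2-SVP in the gas phase. The treatment of low modes after Grimme gives each vibration an entropy between that of a harmonic oscillator and that of a free rotor, closer to the rotor the softer the vibration, while zero-point energy and enthalpy stay harmonic. With that treatment the step has a 5.3 kcal/mol barrier above the complex of the two partners, in free energy (low modes after Grimme, 1 atm) at ωB97M-V/def2-TZVP//B3LYP-D3(BJ)/def2-SVP in the gas phase. The molar standard state gives a 6.5 kcal/mol barrier above the complex of the two partners, in free energy (harmonic, 1 M) at ωB97M-V/def2-TZVP//B3LYP-D3(BJ)/def2-SVP in the gas phase. For the low modes, the molar standard state gives a 5.3 kcal/mol barrier above the complex of the two partners, in free energy (low modes after Grimme, 1 M) at ωB97M-V/def2-TZVP//B3LYP-D3(BJ)/def2-SVP in the gas phase.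

The next question concerns the level of theory, with the structures held fixed. Keeping the structures of the saddle point and of the minima on both sides as B3LYP-D3(BJ)/def2-SVP gave them, the barrier in electronic energy above the complex of the two partners in the gas phase is 3.5 kcal/mol at B3LYP-D3(BJ)/def2-SVP, 4.8 kcal/mol at B3LYP/6-31G(d), 2.7 kcal/mol at PBE0-D3(BJ)/def2-TZVP, 4.9 kcal/mol at ωB97X-D/def2-SVP and 3.7 kcal/mol at ωB97M-V/def2-TZVP. In turn, set against B3LYP-D3(BJ)/def2-SVP, B3LYP/6-31G(d)//B3LYP-D3(BJ)/def2-SVP raises the barrier, counted from the complex of the two partners, by 1.3 kcal/mol; both barriers are in electronic energy in the gas phase.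

What does a surrounding continuum do to the barrier? For the first solvent, the barrier, counted from the complex of the two partners, moves by 0.4 kcal/mol on the way from the gas phase into the SMD (solvation model based on density) continuum model of acetonitrile, at B3LYP-D3(BJ)/def2-SVP, in electronic energy: the two values count as about the same. For the second solvent, the barrier, counted from the complex of the two partners, moves by 0.0 kcal/mol on the way from the gas phase into the SMD (solvation model based on density) continuum model of toluene, at B3LYP-D3(BJ)/def2-SVP, in electronic energy: the two values count as about the same.

Where does the step lead? The step shows a reaction energy of -51.5 kcal/mol between the minima at the two ends of the path, in electronic energy at B3LYP-D3(BJ)/def2-SVP in the gas phase. The same path shows a reaction energy of -58.6 kcal/mol between the minima at the two ends of the path, in electronic energy at ωB97M-V/def2-TZVP//B3LYP-D3(BJ)/def2-SVP in the gas phase.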